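`C[N:8]([NH:4][N:3]=O)[CH2:2]C>>C[CH2:2][N:3]=O.[H]/[N:4]=[N:8]\C` is the first reaction, and `[H]/N=C(/C)[NH:12][C:6](=O)[CH2:10]O>>O[CH3:10].[H]/N=C(/C)[N:12]=[C:6]=O` is the second reaction. How far apart, in electronic energy and in free energy, lie the barrier of the ethyl shift that splits a three-nitrogen chain into nitrosoethane and methyldiazene and the barrier of the methanol loss that turns an acylated amidine into an isocyanate?

The reactant of the first reaction, `C[CH2:2][N:8](C)[NH:4][N:3]=O`, is built on a chain of three nitrogen atoms. At one end of the chain stands N8, a nitrogen with three single bonds and no hydrogen: one to a methyl group, one to the methylene carbon C2 of an ethyl group, and one to N4. The middle atom, N4, carries one hydrogen and has single bonds to N8 and to N3. At the other end, N3 holds a double bond to oxygen, and the chain closes there in a nitroso group. The molecule has seven heavy atoms, no ring and no formal charge. Counted off the drawing, it holds bonds to hydrogen at four places: three on the methyl group at N8, two on C2, three on the terminal carbon of the ethyl group and one on N4.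

Four bonds change in the step. C2-N8 breaks, and the ethyl group leaves the nitrogen that held it. C2-N3 forms, and the same ethyl group arrives on the nitroso nitrogen. N4-N3 breaks, and the chain of three nitrogens is cut between its middle atom and its nitroso end. N8-N4 rises to a double bond. The reacting atoms form a ring of four atoms at the transition state, and going round that ring one meets C2, N8, N4, N3 and then C2 again. Three of the ring atoms are nitrogens and one is carbon.

Two molecules stand at the end of the first reaction. One is nitrosoethane, `C[CH2:2][N:3]=O`: the ethyl group now stands on N3, and N3 keeps its double bond to oxygen. The other is methyldiazene, `[H]/[N:4]=[N:8]\C`: N4 keeps its hydrogen, N8 keeps its methyl group, and the two nitrogens share a double bond that the reactant did not have. Every hydrogen stays on the atom that held it at the start.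

The reactant of the second reaction, `[H]/N=C(/C)[NH:12][C:6](=O)[CH2:10]O`, is also an open chain, with eight heavy atoms. Its centre is N12, a nitrogen with one hydrogen, H12, and a carbon on either side. On one side stands an amidine carbon, which bears a methyl group and a double bond to a nitrogen with its own hydrogen. On the other side stands the carbonyl carbon C6, with its double bond to oxygen. C6 is bonded in turn to C10, a methylene carbon that carries a hydroxyl group. Counted off the drawing, this molecule holds bonds to hydrogen at five places: one on the imine nitrogen, three on the methyl group, H12 on N12, two on C10 and one on the hydroxyl oxygen.

Four bonds change here too. N12-H12 breaks, and the hydrogen leaves the nitrogen. C10-H12 forms, and the same hydrogen arrives on the methylene carbon. C10-C6 breaks, and the hydroxymethyl group is cut from the carbonyl carbon. N12-C6 rises to a double bond. The reacting atoms again form a ring of four atoms at the transition state, and going round it one meets H12, N12, C6, C10 and then H12 again. That ring holds two carbons, one nitrogen and one hydrogen.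

Two molecules stand at the end of the second reaction as well. One is methanol, `[CH3:10]O`: C10 keeps its hydroxyl group and its two hydrogens and now holds the former H12 as a third. The other, `[H]/N=C(/C)[N:12]=[C:6]=O`, is an isocyanate: C6 stands with two double bonds, one to N12 and one to oxygen. The amidine carbon, with its methyl group and its imine hydrogen, passes through the step unchanged.

Read side by side, the two drawings share a plan. Each reactant is one neutral open-chain molecule, and each step ends in two molecules. Each step has one bond that forms, two that break and one that rises to a double bond, and each has a four-atom ring of reacting atoms. The moving unit differs: an ethyl group travels in the first reaction, a single hydrogen in the second. The bonds cut differ too: a carbon-nitrogen bond and a nitrogen-nitrogen bond in the first reaction, a nitrogen-hydrogen bond and a carbon-carbon bond in the second. The new double bond joins two nitrogens in the first reaction, and a nitrogen and a carbon in the second. On the atoms at the changing bonds and the molecules at each end of the step, one or more of the bonds that form or break in the second reaction end at a hydrogen atom, in the first reaction none does; both start from one molecule and end as more than one; the two are paired because their electronic barriers lie within 5.0 kcal/mol, their heavy atoms within three, they share no molecule and are not of one class.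

All barriers here stand at ωB97M-V/def2-TZVP on geometries from B3LYP-D3(BJ)/def2-SVP in the gas phase; each barrier is counted from the minimum at the reactant end of the path. Zero-point and thermal terms come from a frequency calculation at B3LYP-D3(BJ)/def2-SVP, at 298.15 K. For the first reaction, in kcal/mol: 85.6 in electronic energy, 82.3 with zero-point energy, 82.5 as an enthalpy, 82.3 as a free energy (harmonic, 1 atm), 82.2 as a free energy (low modes after Grimme, 1 M). From electronic energy to free energy, the second reaction's barrier in kcal/mol reads 86.5 (electronic energy), 81.3 (zero-point energy added), 81.4 (enthalpy), 81.3 (free energy, harmonic, 1 atm), 81.2 (free energy, low modes after Grimme, 1 M).

From 1 atm to 1 M neither free-energy barrier moves: in each reaction one species becomes one saddle point. What is left of the last step once the standard state is set aside, about -0.2 in the first reaction and about 0.0 kcal/mol in the second, is the low modes' treatment after Grimme.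

In electronic energy and in free energy (low modes after Grimme, 1 M) alike the two barriers lie within 1.0 kcal/mol of each other. Step by step, the first reaction's barrier less the second's changes by +1.9 with zero-point energy, by +0.1 on the way to enthalpy, by -0.1 on the way to free energy and by 0.0 kcal/mol in the last step: together +1.9 kcal/mol, from -0.9 kcal/mol in electronic energy to +1.0 kcal/mol in free energy (low modes after Grimme, 1 M); a plus raises the first reaction's barrier against the second's. No other step moves the gap as far as zero-point energy does; among pairs of this kind (a hydrogen at the changing bonds in one reaction alone; both from one molecule to more than one) drawn as this one is, computed alike, in which one step leads at all, it is that step in 81 of every 100. With zero-point energy the second reaction's barrier changes by -5.2 and the first reaction's by -3.3 kcal/mol: the lower step, by 1.9 kcal/mol, is the second reaction's.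

In the second reaction, N12-H12 breaks at the nitrogen that joins the amidine carbon to the carbonyl carbon C6. The first reaction has nine modes above 2,500 cm-1 in the reactant and nine at the saddle point; the second has eight and seven; in both the first count equals the number of bonds to hydrogen atoms; N12-H12, the one bond to hydrogen that breaks in the second reaction, stands beside one such mode that is missing at its saddle point; the first reaction has no bond to hydrogen that breaks and keeps every such mode. For the ethyl shift and the methanol loss, with stretches of bonds to hydrogen on one side and everything else on the other, of the two zero-point steps the modes above 2,500 cm-1 give -0.2 in the first reaction and -5.2 kcal/mol in the second, 5.0 kcal/mol apart, the lower in the second reaction; all other modes together give -3.1 in the first and 0.0 kcal/mol in the second. In the pair drawn at the opening, the ethyl shift and the methanol loss, the zero-point step is the lower where a hydrogen is among the atoms whose bonds form or break, as in 82 of 100 pairs of this kind; here every pair of the kind is counted, whichever step leads, and only the two zero-point steps are compared. Stretches of bonds to hydrogen make up the modes above 2,500 cm-1; the second reaction's saddle point has one such stretch fewer than the reactant, that of the bond to hydrogen that breaks, and that stretch's zero-point energy comes off the barrier; of the 5.0 kcal/mol that the modes above 2,500 cm-1 put between the two zero-point steps, all other modes together take back 3.1 kcal/mol.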